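The phenyl member: `CO[C:2]([O:8][CH2:7][C:4](c1ccccc1)=[CH2:3])=[S:5]>>CO[C:2](=[O:8])[S:5][CH2:3][C:4](c1ccccc1)=[CH2:7]`. The cyclopropyl member: `CO[C:2]([O:8][CH2:7][C:4](C1CC1)=[CH2:3])=[S:5]>>CO[C:2](=[O:8])[S:5][CH2:3][C:4](C1CC1)=[CH2:7]`. As drawn, from left to right, either reaction is a [3,3] rearrangement of an O-allylic thiono compound to the S-allylic thiolo compound, drawn as one step.

A single group separates the two structures: the phenyl member carries a phenyl ring on C4, where the cyclopropyl member carries a cyclopropyl ring. Each reactant is a thiono compound in which C2 bears a methoxy group, a double bond to S5 and a single bond to O8. O8 is joined to the methylene carbon C7, C7 to C4, and C4 by a double bond to the terminal methylene carbon C3. In both reactions S5-C3 forms and O8-C7 breaks. In the same step, C2-O8 rises to a double bond, S5-C2 drops to a single bond, C7-C4 rises to a double bond and C4-C3 drops to a single bond. The varied group stands on C4, the central carbon of the allylic unit, which itself forms no bond to a new partner and loses none; C4 lies directly next to C3 and C7, the carbons at which a bond forms or breaks. Each product is a thiolo compound: C2 bears the methoxy group, a double bond to O8 and a single bond to S5; S5 is joined to C3, C3 to C4, and C4 by a double bond to the terminal methylene carbon C7, with the phenyl or cyclopropyl group on C4.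

Electronic energy and the level B3LYP-D3(BJ)/def2-SVP apply to every barrier here; at 1.0 kcal/mol or less a gap counts as too close to call; the geometries come from the gas phase for both media; either member's barrier starts from the reactant at its lowest located minimum. The phenyl member comes to a barrier of 23.7 kcal/mol in the gas phase, the cyclopropyl member to one of 25.6 kcal/mol: the phenyl member has the lower barrier, by 1.9 kcal/mol. In a conductor-like polarizable continuum model of toluene one finds a barrier of 23.4 kcal/mol for the phenyl member and of 24.4 kcal/mol for the cyclopropyl member; the gap, 1.0 kcal/mol, is too close to call. Going from the gas phase to the conductor-like model of toluene, the barrier of the phenyl member moves by -0.3 kcal/mol, that of the cyclopropyl member by -1.2 kcal/mol: the gap (the cyclopropyl member's barrier less the phenyl member's) goes from +1.9 kcal/mol to +1.0 kcal/mol and so moves by 0.9 kcal/mol. Taking the counted pairs of the class together, 155 pairs of 135 reactions, a gap moves by 0.3 kcal/mol in the median where a barrier moves by 0.9 kcal/mol (sizes alone), and by 0.7 kcal/mol or less in eight pairs of ten; the order that is called in the gas phase, in 83 pairs, stands in the conductor-like model of toluene in 76, is turned round in none and is too close to call in 7; this pair is one of those counted. When a further pair of the class is taken up, the gap in the gas phase carries over to the conductor-like model of toluene as it is, within 0.7 kcal/mol in eight cases of ten; a single barrier is another matter: its median move, 0.9 kcal/mol, is at least twice the gap's, 0.3 kcal/mol; the 0.7 kcal/mol comes from the spread of the gaps' moves and says nothing of the error of the continuum model. Here the gap moves by 0.9 kcal/mol, which is beyond the allowance of 0.7 kcal/mol; the order of the two is called in the gas phase and too close to call in the conductor-like model of toluene.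

How often such an estimate holds was counted on some computed cases of the class; for further cases it may hold less often.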